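`C[C@H]1C[N:2]([Si:6](C)(C)C)[C:1]1=[O:9]`

Si6-O9 has to be made and Si6-N2 has to be broken in this reaction: `C[C@H]1C[N:2]([Si:6](C)(C)C)[C:1]1=[O:9]>>C[C@H]1C[N:2]=[C:1]1[O:9][Si:6](C)(C)C`. The step drawn here, read from left to right, is a 1,3-shift of a silyl group from nitrogen to oxygen. The reactant, `C[C@H]1C[N:2]([Si:6](C)(C)C)[C:1]1=[O:9]`, is a four-membered lactam. Its ring holds N2, the carbonyl carbon C1, a methylene carbon bonded to N2, and a carbon bearing a methyl group and one hydrogen, bonded to C1. N2 has three single bonds: to the methylene carbon, to C1 and to Si6, the silicon of a trimethylsilyl group. C1 carries O9 as a carbonyl oxygen, and O9 has no other partner. The product, `C[C@H]1C[N:2]=[C:1]1[O:9][Si:6](C)(C)C`, also has a four-membered ring, now with a silyloxy group on it. N2-C1 rises to a double bond inside that ring, and C1-O9 drops to a single bond. O9 now stands between C1 and Si6, as the oxygen of a silyl ether, and N2 has two neighbours, C1 and the methylene carbon. C1 has three neighbours on the product side: N2, O9 and the ring carbon with the methyl group. The geometries come from B3LYP-D3(BJ)/def2-SVP and stay the same at both levels; reaction energies are differences between the reactant and the product, each at its lowest located minimum; all energies are electronic energies in the gas phase. From B3LYP/def2-SVP to B3LYP-D3(BJ)/def2-SVP this step's reaction energy goes from 10.9 kcal/mol to 12.5 kcal/mol; that is a shift of +1.6 kcal/mol. Among the 198 steps counted for this class, the same change of level shifts the reaction energy by +1.9 kcal/mol in the median, by +1.0 kcal/mol to +3.6 kcal/mol in eight of ten; this step is among those counted and lies inside that span. On a further step of the class, the class's rule gives that step's reaction energy at B3LYP-D3(BJ)/def2-SVP as the one at B3LYP/def2-SVP plus 1.9 kcal/mol, usually to within 1.7 kcal/mol (how far that span reaches from its median); the margin is on the shift between the two levels alone, not on how accurate either level is. Applied to this step, the rule turns 10.9 kcal/mol into 12.8 kcal/mol (plus 1.9 kcal/mol); the value computed at B3LYP-D3(BJ)/def2-SVP is 12.5 kcal/mol; the difference, 0.3 kcal/mol, is inside the margin.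

How often such an estimate holds was counted on some computed cases of the class; for further cases it may hold less often.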